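Start with the drawing, `CO[c:5]1[cH:1][cH:2]o[cH:8]1.FC[CH:9]=[O:4]>>CO[C:5]1=[CH:1][C@@H:2]2O[C@H:8]1[O:4][C@@H:9]2CF`, and look at what sits on the reacting atoms. The methoxy group stands on C5, which is bonded to C1 and C8. The ring oxygen joins C2 to C8. On the other partner, C9 carries a fluoromethyl group and a hydrogen, and it is double-bonded to O4. Which bonds have to change? C2-C9 and C8-O4 are the two bonds that form. C1-C5 rises to a double bond. C2-C1, C5-C8 and C9-O4 each drop to a single bond. The reacting atoms form a ring of six atoms at the transition state, and the path is endo. The step drawn here, read from left to right, is a hetero-Diels-Alder reaction of a diene with a heterodienophile.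

What should you expect from these structures alone? The forecaster mistakenly reasoned that the methoxy lone pair would push electron density toward C2, when that density in fact goes toward C8. It reasoned that the fluoromethyl group would make C9 more willing to accept the new bond, and, following from its mistake about C2, that this supposed polarity match would help the step along. The forecaster argued that the ring would have to give up its aromatic stabilisation while the new bonds were still weak. It reasoned that a carbonyl pi bond would be a poor partner compared with an alkene. The forecaster expected a downhill reaction because two pi bonds would turn into two sigma bonds. It reasoned that the lost ring stabilisation would eat into that gain.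

So how high is the barrier? Before any number, fix the terms: unless something else is named, barriers are counted from the separated molecules and given in electronic energy, in the gas phase, at ωB97M-V/def2-TZVP//B3LYP-D3(BJ)/def2-SVP. For this saddle point the calculation arrives at a barrier of 20.7 kcal/mol in electronic energy above the separated molecules at ωB97M-V/def2-TZVP//B3LYP-D3(BJ)/def2-SVP in the gas phase. The blind forecast of 26.0 kcal/mol for the barrier in electronic energy above the separated molecules at ωB97M-V/def2-TZVP//B3LYP-D3(BJ)/def2-SVP in the gas phase lies 5.3 kcal/mol over the calculated value.

Where does that count start? Two partners can also settle into a complex, and that gives you a second place to start counting. From that complex the calculation reaches a barrier of 26.5 kcal/mol in electronic energy above the complex of the two partners at ωB97M-V/def2-TZVP//B3LYP-D3(BJ)/def2-SVP in the gas phase. How far apart do the two starting points lie? Counted from the complex of the two partners the barrier in electronic energy at B3LYP-D3(BJ)/def2-SVP in the gas phase is 8.4 kcal/mol higher than counted from the separated molecules. Keep basis-set superposition in mind: with a double-zeta basis, partners that sit close use each other's basis functions, so the complex and the saddle point both come out a few kcal/mol too low relative to the separated molecules.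

Now keep the structures and change the method. One set of structures, the saddle point and the minima on both sides as optimised at B3LYP-D3(BJ)/def2-SVP, gives a barrier in electronic energy above the separated molecules in the gas phase of 18.2 kcal/mol at B3LYP-D3(BJ)/def2-SVP, 20.2 kcal/mol at M06-2X/6-311+G(d,p), 21.5 kcal/mol at ωB97X-D/6-311+G(d,p), 23.2 kcal/mol at ωB97X-D/def2-TZVP and 20.7 kcal/mol at ωB97M-V/def2-TZVP. What do the shifts come to? With B3LYP-D3(BJ)/def2-SVP as the reference, M06-2X/6-311+G(d,p)//B3LYP-D3(BJ)/def2-SVP gives a barrier, counted from the separated molecules, that is 2.0 kcal/mol higher, in electronic energy in the gas phase. Next, with B3LYP-D3(BJ)/def2-SVP as the reference, ωB97X-D/6-311+G(d,p)//B3LYP-D3(BJ)/def2-SVP gives a barrier, counted from the separated molecules, that is 3.3 kcal/mol higher, in electronic energy in the gas phase. Then, with B3LYP-D3(BJ)/def2-SVP as the reference, ωB97X-D/def2-TZVP//B3LYP-D3(BJ)/def2-SVP gives a barrier, counted from the separated molecules, that is 5.0 kcal/mol higher, in electronic energy in the gas phase.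

Where does the step lead? The step has a -6.5 kcal/mol reaction energy in electronic energy between the separate, relaxed molecules of the two sides at ωB97M-V/def2-TZVP//B3LYP-D3(BJ)/def2-SVP in the gas phase. Its path has a 3.1 kcal/mol reaction energy in electronic energy between the minima at the two ends of the path at ωB97M-V/def2-TZVP//B3LYP-D3(BJ)/def2-SVP in the gas phase. The same path has a 9.3 kcal/mol reaction energy in electronic energy between the minima at the two ends of the path at B3LYP-D3(BJ)/def2-SVP in the gas phase. The blind forecast of -8.0 kcal/mol for the reaction energy in electronic energy between the separate, relaxed molecules of the two sides at ωB97M-V/def2-TZVP//B3LYP-D3(BJ)/def2-SVP in the gas phase lies 1.5 kcal/mol under the calculated value and counts as a hit.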